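Which bonds have to be made and broken in `CO[C:9](=[CH2:1])[CH2:2][O:6][S@@:5](C)=O>>CO[C:9]([CH2:1][S@:5](C)(=O)=[O:6])=[CH2:2]`? C1-S5 forms and C2-O6 breaks.

The step drawn here, read from left to right, is a [2,3] rearrangement of an allyl sulfinate to an allyl sulfone.

What stands on the left? A sulfinate ester. S5 carries a methyl group and a doubly bonded oxygen, and its remaining bond runs through O6 to C2, a methylene carbon. C2 is joined to C9, which bears a methoxy group and a double bond to the terminal methylene carbon C1.

What stands on the right? A sulfone. C1-S5 is the new bond, and S5 now holds the methyl group and two doubly bonded oxygens, O6 being one of them.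

What has happened to the allyl chain? C2-O6 is gone, and O6-S5 rises to a double bond. C1-C9 drops to a single bond, and C9-C2 rises to a double bond, with C2 as the terminal methylene carbon.

All energies are electronic energies in the gas phase; one set of geometries, optimised at B3LYP-D3(BJ)/def2-SVP, serves both levels; each reaction energy is taken between the reactant and the product, each at its lowest located minimum.

This step's reaction energy reads 2.9 kcal/mol at B3LYP-D3(BJ)/def2-SVP and -12.8 kcal/mol at ωB97M-V/def2-TZVP: a shift of -15.7 kcal/mol; so the reaction energy changes sign with the level.

In this class, with 97 steps counted, the shift has a median of -14.6 kcal/mol, eight of ten from -15.5 kcal/mol to -13.5 kcal/mol; this step is among those counted and lies under that span.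

For a further step of this class, the class's rule gives that step's reaction energy at ωB97M-V/def2-TZVP as the one at B3LYP-D3(BJ)/def2-SVP less 14.6 kcal/mol; 1.1 kcal/mol is the margin, as far as that span reaches from the median; the margin is on the shift between the two levels alone, not on how accurate either level is.

Worked on this step, 2.9 kcal/mol less 14.6 kcal/mol makes -11.7 kcal/mol; the calculation at ωB97M-V/def2-TZVP has -12.8 kcal/mol; the two values lie 1.1 kcal/mol apart, inside the margin; a step beyond the span's end nearer the median can still lie inside the margin, which is the span's longer side.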